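The dimethylcarbamoyl member is drawn as `CN(C)C(=O)[N-:7]/[N+:2](C)=[N:8]/C.Cl[C:3]#[CH:4]>>CN(C)C(=O)[N:7]1[N:2](C)[N:8](C)[C:3](Cl)=[CH:4]1`, the pentafluorophenyl member as `C/[N:8]=[N+:2](\C)[N-:7]c1c(F)c(F)c(F)c(F)c1F.Cl[C:3]#[CH:4]>>C[N:8]1[N:2](C)[N:7](c2c(F)c(F)c(F)c(F)c2F)[CH:4]=[C:3]1Cl`.

The pair shown is made of two reactions of a single class: each time, from left to right as drawn, a 1,3-dipolar cycloaddition of an azimine to an alkyne.

A single group separates the two structures: N7 bears a dimethylcarbamoyl group in the dimethylcarbamoyl member, joined through its carbonyl carbon, and a pentafluorophenyl ring in the pentafluorophenyl member, joined through a ring carbon. Each left-hand side holds two separate molecules. One is the azimine, an open chain of three nitrogens, N8, N2 and N7, with a methyl group on N8 and another on N2, a formal positive charge on N2 and a formal negative charge on N7. The other is chloroethyne, with chlorine on C3 and hydrogen on C4. Each right-hand side is one molecule with no formal charges, built on a five-membered ring of N7, N2, N8, C3 and C4. Two bonds are new there: N8-C3 joins one end of the nitrogen chain to the chlorine-bearing carbon, and N7-C4 joins the other end to the hydrogen-bearing carbon. No connection between atoms is gone. C3-C4 is triple on the left-hand side and double on the right-hand side; N8-N2 is double on the left-hand side and single on the right-hand side. The changed group stands directly on N7, one of the atoms whose bonds change: at the negatively charged end of the chain on the left-hand side, and on a ring atom bonded to C4 on the right-hand side.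

The four numbers rest on the structures optimised at B3LYP-D3(BJ)/def2-SVP; which member has the lower, that is the more negative, reaction energy is said only for differences above 1.0 kcal/mol; only the level changes; the reaction energies stay electronic and in the gas phase; for both members the reaction energy is taken between the separate, relaxed molecules of the two sides, right-hand side less left-hand side.

The dimethylcarbamoyl member has a reaction energy of -63.5 kcal/mol at B3LYP-D3(BJ)/def2-SVP, the pentafluorophenyl member one of -59.1 kcal/mol: the dimethylcarbamoyl member is lower in reaction energy by 4.4 kcal/mol.

The reaction energies at B3LYP-D3(BJ)/def2-TZVP are -55.1 kcal/mol (the dimethylcarbamoyl member) and -49.9 kcal/mol (the pentafluorophenyl member); the difference comes to 5.2 kcal/mol, and the lower value belongs to the dimethylcarbamoyl member.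

Run the pentafluorophenyl member's reaction forwards and the dimethylcarbamoyl member's backwards, on paper: the energy of that exchange is the pentafluorophenyl member's reaction energy less the dimethylcarbamoyl member's.

The dimethylcarbamoyl member's reaction energy shifts by +8.4 kcal/mol between B3LYP-D3(BJ)/def2-SVP and B3LYP-D3(BJ)/def2-TZVP; the pentafluorophenyl member's shifts by +9.2 kcal/mol; that takes the difference from +4.4 kcal/mol to +5.2 kcal/mol: a change of 0.8 kcal/mol.

In this class, where 590 pairs of 390 reactions are counted, the median sizes are 9.5 kcal/mol for the shift of a reaction energy and 1.1 kcal/mol for the change of a difference; in eight pairs out of ten the change stays at 1.8 kcal/mol or less; a lower member is named at B3LYP-D3(BJ)/def2-SVP in 463 pairs; at B3LYP-D3(BJ)/def2-TZVP that member stays lower in 425, gives way in none, and the call is too close in 38; this pair is one of the pairs counted for the class.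

On a further pair from this class, no correction is applied: the difference at B3LYP-D3(BJ)/def2-SVP is taken over at B3LYP-D3(BJ)/def2-TZVP, and eight times out of ten that misses by 1.8 kcal/mol or less; in 425 of the 463 ranked pairs the lower member stays the same; for a single reaction energy the median shift is 9.5 kcal/mol: at least twice a difference's 1.1 kcal/mol; the accuracy of either level is not what these counts test.

This pair's own difference changes by 0.8 kcal/mol between the two settings, within the rule's 1.8 kcal/mol; the ranking is the same both times: the dimethylcarbamoyl member lies lower at B3LYP-D3(BJ)/def2-SVP and at B3LYP-D3(BJ)/def2-TZVP.

How often such an estimate holds was counted on some computed cases of the class; for further cases it may hold less often.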